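The forecaster reasoned from the drawing `C=C[N:1]=[N+:8]=[N-:9].C1CC[C:5](=[CH2:6])C1>>C=C[N:1]1[N:8]=[N:9][CH2:6][C:5]12CCCC2` that N1 and N9 would both reach the double bond through one transition state. The step drawn here, read from left to right, is a 1,3-dipolar cycloaddition of an azide to an alkene. Partner A is `C=C[N:1]=[N+:8]=[N-:9]`, which bears N1, N8 and N9, and partner B is `[CH2:6]=[C:5]1CCCC1`, which bears C5 and C6.

A synthetic chemist reads this drawing by its ends. N1 carries the vinyl group, and N9 is the terminal nitrogen of the azide chain. C5 belongs to the five-membered carbon ring, and C6 is the methylene end of the double bond. Two bonds form: N1-C5 and N9-C6. C5-C6 drops to a single bond, and so does N1-N8. C5 ends up as a spiro center shared by two rings.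

The forecaster judged that N1-C5 would form against the two alkyl arms on C5. The vinyl group was thought to make N1 a slightly poorer partner. The forecaster expected N9 to be the end that begins bonding most readily. C6 should offer it an open methylene end. From these structures N9-C6 should be noticeably shorter than N1-C5 at the transition state. The forecaster assumed a barrier in the usual range for a plain alkyl-substituted alkene. That barrier should be pushed up a little by the load on C5 and by the vinyl group. The forecaster pictured both bonds as partly formed and the geometry as already ring-like. It concluded that the transition state would be central.

Now to the computed structures. The calculation locates a transition state with a single imaginary frequency of 368i cm-1, and along the path the bonds change in one stage. The finished ring gives the yardstick for the new bonds, with N1-C5 at 1.48 Å at the product end of the path and N9-C6 at 1.48 Å. Back at the transition state, the bond to the ring carbon stands as N1-C5 at 2.26 Å at the transition state. The forecast of 2.35 Å for N1-C5 turned out 0.09 Å too long, which counts as a hit. The bond to the methylene end stands as N9-C6 at 2.04 Å. For this second distance, the forecast of 2.15 Å for N9-C6 turned out 0.11 Å too long, which counts as a hit.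

What does it cost to get there? The setting, unless another is named: enthalpy, ωB97M-V/def2-TZVP//B3LYP-D3(BJ)/def2-SVP, the gas phase, with a barrier measured from the separated molecules. Bending the two partners into shape has its price, and the electronic distortion energy of partner A at B3LYP-D3(BJ)/def2-SVP in the gas phase, 23.2 kcal/mol, is larger than that of partner B, 8.8 kcal/mol. The 23.2 kcal/mol of electronic energy to distort partner A, the 8.8 kcal/mol of electronic energy to distort partner B and the electronic interaction energy of -18.4 kcal/mol between them add up to the barrier of 13.6 kcal/mol in electronic energy above the separated molecules at B3LYP-D3(BJ)/def2-SVP in the gas phase. The figure to plan around is a barrier of 21.0 kcal/mol in enthalpy above the separated molecules at ωB97M-V/def2-TZVP//B3LYP-D3(BJ)/def2-SVP in the gas phase. The blind forecast of 23.0 kcal/mol for the barrier in enthalpy above the separated molecules at ωB97M-V/def2-TZVP//B3LYP-D3(BJ)/def2-SVP in the gas phase turned out 2.0 kcal/mol too high, which counts as a hit. Over the whole step, the calculation gives a reaction energy that comes to -29.3 kcal/mol in enthalpy between the separate, relaxed molecules of the two sides at ωB97M-V/def2-TZVP//B3LYP-D3(BJ)/def2-SVP in the gas phase.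

Next come the electrons. Among the frontier orbitals, the gap from the HOMO of partner B to the LUMO of partner A at B3LYP-D3(BJ)/def2-SVP, 5.4 eV, is smaller than the gap from the HOMO of partner A to the LUMO of partner B at B3LYP-D3(BJ)/def2-SVP, 6.9 eV. By bond order is meant the Wiberg bond order in the IAO basis, by charge the IAO charge, at B3LYP-D3(BJ)/def2-SVP. On that count, partner B has given up 0.14 e of charge at the transition state, and partner A has taken up 0.14 e of charge at the transition state.

Last, how far has the bonding gone? The two new bonds show N1-C5 with a bond order of 0.27 at the transition state and N9-C6 with a bond order of 0.42. The old bonds show N1-N8 with a bond order of 1.36, N8-N9 with a bond order of 2.08 and C5-C6 with a bond order of 1.50. Measured against the finished ring, N1-C5 has covered 29% of the way to its product bond order, and N9-C6 has covered 42% of the way to its product bond order. On average the two forming bonds stand at 36% of their change in bond order. The blind forecast that the transition state would be central does not hold: the transition state is early.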